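On seeing the two structures, the forecaster thought of a ketene meeting an enol ether, a pairing that should close a four-membered ketone ring fused to the oxygen-containing six-membered ring. As drawn, partner A is `O=[C:4]=[CH:3]Br`, which bears C3 and C4, and partner B is `[CH:7]1=[CH:5]OCCC1`, which bears C5 and C7. The new bonds are C3-C5 and C4-C7. The forecaster reasoned that C4 would be the electrophilic carbon, since the carbonyl oxygen and the bromine on C3 were expected to pull density away from it. It reasoned that the ring oxygen on C5 would push density toward C7, so that C7 should act as the nucleophilic end and C5 should carry positive charge. The forecaster concluded that the attack of C7 on C4 would come first, and that the closure between C3 and C5 would trail it. Because the two molecules were thought to be polarised in complementary directions, the climb out of the complex was expected to be low. The forecaster argued that a low climb and a strongly exothermic ring formation should place the saddle point early on the path. At that point it pictured one bond only partly made, and it expected the other contact to be still long.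

The discussion turns now to the optimised saddle point, beginning with its geometry. For the contact at the brominated carbon the optimised structure has C3-C5 at 2.73 Å at the transition state. The forecast of 2.60 Å for C3-C5 came out 0.13 Å too short, which counts as a hit. The bond to the ketene's central carbon is found as C4-C7 at 1.77 Å. On this second distance, the forecast of 2.05 Å for C4-C7 came out 0.28 Å too long. For reference, the ring once closed shows C3-C5 at 1.57 Å at the product end of the path and C4-C7 at 1.54 Å.

How far has each bond come in electronic terms? A word on definitions is needed here: the bond orders are of Wiberg's kind, in the IAO basis and the charges are IAO charges, at B3LYP-D3(BJ)/def2-SVP. By this count, C3-C5 has made 13% of its change in bond order at the transition state, whereas C4-C7 has made 64% of its change in bond order. The movement of charge between the molecules can be stated as well: partner B has given up 0.42 e of charge at the transition state. As a single figure for the pair of bonds, on average the two forming bonds stand at 39% of their change in bond order at the transition state. Regarding the place of the saddle point on the path, the blind forecast that the transition state would be early holds: the saddle point is early.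

What remains is the energy. The convention is this: barriers are counted from the complex of the two partners; unless something else is named they are given in electronic energy, in the gas phase, at ωB97M-V/def2-TZVP//B3LYP-D3(BJ)/def2-SVP. Across the ring closure as a whole the calculation gives a reaction energy in electronic energy between the minima at the two ends of the path at ωB97M-V/def2-TZVP//B3LYP-D3(BJ)/def2-SVP in the gas phase that comes to -23.0 kcal/mol. A continuum model was also applied, and going from the gas phase to the SMD (solvation model based on density) continuum model of acetonitrile at B3LYP-D3(BJ)/def2-SVP, in electronic energy, lowers the barrier, counted from the separated molecules, by 6.5 kcal/mol. The functional used for the geometry yields a 9.2 kcal/mol barrier in electronic energy above the complex of the two partners at B3LYP-D3(BJ)/def2-SVP in the gas phase. The reference functional returns a 12.7 kcal/mol barrier in electronic energy above the complex of the two partners at ωB97M-V/def2-TZVP//B3LYP-D3(BJ)/def2-SVP in the gas phase. The blind forecast of 9.0 kcal/mol for the barrier in electronic energy above the complex of the two partners at ωB97M-V/def2-TZVP//B3LYP-D3(BJ)/def2-SVP in the gas phase came out 3.7 kcal/mol too low.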